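Read the groups off the drawing: `CC(=O)[N-:5][N+:6](C)=[CH2:8].CCOC(=O)[C:1]#[CH:9]>>CCOC(=O)[C:1]1=[CH:9][CH2:8][N:6](C)[N:5]1C(C)=O`. In the left partner, N5 carries an acetyl group and a formal negative charge. N5 is bonded to N6, which carries a methyl group and a formal positive charge, and N6 is double-bonded to C8, a bare methylene end. In the right partner, C1 carries the ethyl ester group, and C9, at the other end of the triple bond, carries one hydrogen. Two new bonds form, C8-C9 and N5-C1. C8-N6 drops to a single bond, and C9-C1 is drawn triple on the left and double on the right. The product has a five-membered ring holding both nitrogens. The step drawn here, read from left to right, is a 1,3-dipolar cycloaddition of an azomethine imine to an alkyne.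

How high is the saddle point above the two partners? And how far does that number move when a chemist quotes another kind of energy, another method or another medium? Unless something else is named, barriers are counted from the separated molecules and given in electronic energy, in the gas phase, at ωB97M-V/def2-TZVP//B3LYP-D3(BJ)/def2-SVP. The calculation gives a barrier of 8.6 kcal/mol at ωB97M-V/def2-TZVP//B3LYP-D3(BJ)/def2-SVP in the gas phase, in electronic energy, above the separated molecules.

That is the bare electronic energy, and the other kinds start from the same saddle point. With zero-point energy included, the step stands at a barrier of 9.6 kcal/mol at ωB97M-V/def2-TZVP//B3LYP-D3(BJ)/def2-SVP in the gas phase, in electronic energy with zero-point energy, above the separated molecules. Next comes a barrier of 9.1 kcal/mol at ωB97M-V/def2-TZVP//B3LYP-D3(BJ)/def2-SVP in the gas phase, in enthalpy, above the separated molecules. The figure that enters a rate is the cost of reaching the saddle point at a given temperature, with heat and entropy both counted. The harmonic treatment puts the step at a barrier of 22.9 kcal/mol at ωB97M-V/def2-TZVP//B3LYP-D3(BJ)/def2-SVP in the gas phase, in free energy (harmonic, 1 atm), above the separated molecules. With the low modes handled after Grimme, the figure is a barrier of 23.5 kcal/mol at ωB97M-V/def2-TZVP//B3LYP-D3(BJ)/def2-SVP in the gas phase, in free energy (low modes after Grimme, 1 atm), above the separated molecules. A different standard state gives a barrier of 21.0 kcal/mol at ωB97M-V/def2-TZVP//B3LYP-D3(BJ)/def2-SVP in the gas phase, in free energy (harmonic, 1 M), above the separated molecules and, with those same low modes, a barrier of 21.6 kcal/mol at ωB97M-V/def2-TZVP//B3LYP-D3(BJ)/def2-SVP in the gas phase, in free energy (low modes after Grimme, 1 M), above the separated molecules.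

Now hold the geometries still and swap the method. With the saddle point and the minima on both sides kept as optimised at B3LYP-D3(BJ)/def2-SVP, the barrier in electronic energy above the separated molecules in the gas phase comes to 2.2 kcal/mol at B3LYP-D3(BJ)/def2-SVP, 6.2 kcal/mol at B3LYP-D3(BJ)/def2-TZVP, 5.5 kcal/mol at M06-2X/6-31G(d), 8.0 kcal/mol at ωB97X-D/6-311+G(d,p) and 8.6 kcal/mol at ωB97M-V/def2-TZVP. Taken one by one, set against B3LYP-D3(BJ)/def2-SVP, B3LYP-D3(BJ)/def2-TZVP//B3LYP-D3(BJ)/def2-SVP raises the barrier, counted from the separated molecules, by 4.0 kcal/mol; both barriers are in electronic energy in the gas phase. The second swap reads the same way: set against B3LYP-D3(BJ)/def2-SVP, M06-2X/6-31G(d)//B3LYP-D3(BJ)/def2-SVP raises the barrier, counted from the separated molecules, by 3.3 kcal/mol; both barriers are in electronic energy in the gas phase. Then comes the third, where set against B3LYP-D3(BJ)/def2-SVP, ωB97X-D/6-311+G(d,p)//B3LYP-D3(BJ)/def2-SVP raises the barrier, counted from the separated molecules, by 5.8 kcal/mol; both barriers are in electronic energy in the gas phase.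

Last comes the medium around the molecules. At B3LYP-D3(BJ)/def2-SVP, in electronic energy, a conductor-like polarizable continuum model of acetonitrile in place of the gas phase raises the barrier, counted from the separated molecules, by 1.8 kcal/mol. Alongside it, at B3LYP-D3(BJ)/def2-SVP, in electronic energy, the SMD (solvation model based on density) continuum model of acetonitrile in place of the gas phase moves the barrier, counted from the separated molecules, by 0.8 kcal/mol: the two values count as about the same. The other liquid comes next. At B3LYP-D3(BJ)/def2-SVP, in electronic energy, a conductor-like polarizable continuum model of toluene in place of the gas phase raises the barrier, counted from the separated molecules, by 1.1 kcal/mol. Beside it, at B3LYP-D3(BJ)/def2-SVP, in electronic energy, the SMD (solvation model based on density) continuum model of toluene in place of the gas phase moves the barrier, counted from the separated molecules, by 0.5 kcal/mol: the two values count as about the same.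

The step ends with a reaction energy of -58.6 kcal/mol at ωB97M-V/def2-TZVP//B3LYP-D3(BJ)/def2-SVP in the gas phase, in electronic energy, between the minima at the two ends of the path. The calculation also reports a reaction energy of -57.0 kcal/mol at B3LYP-D3(BJ)/def2-SVP in the gas phase, in electronic energy, between the minima at the two ends of the path.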